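Take `C[C:9]#[N+:4][O-:3].C[C:7](C(F)(F)F)=[O:1]>>C[C:9]1=[N:4][O:3][C@@:7](C)(C(F)(F)F)[O:1]1` and ask which bonds have to be made and which have to change. The step drawn here, read from left to right, is a 1,3-dipolar cycloaddition of a nitrile oxide to a carbonyl group.

Who are the two partners? The nitrile oxide, `C[C:9]#[N+:4][O-:3]`, is a chain of three heavy atoms, C9, N4 and O3, with a methyl group on C9. C9 is joined to N4 by a triple bond, N4 carries a formal positive charge, and O3 carries a formal negative charge. The other partner is the ketone `C[C:7](C(F)(F)F)=[O:1]`. Its C7 is double-bonded to O1 and carries a methyl group and a trifluoromethyl group.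

Which bonds are new? Two bonds form, C9-O1 and O3-C7. Each end of the three-atom chain thus takes one atom of the carbonyl group: C9 takes the oxygen O1, and O3 takes the carbon C7. Does any bond break outright? No. C9-N4 drops to a double bond, and O1-C7 drops to a single bond. N4-O3 is drawn as a single bond on both sides of the arrow. At the saddle point, the reacting atoms C9, N4, O3, C7 and O1 form a ring of five atoms.

What do you find new in the product, `C[C:9]1=[N:4][O:3][C@@:7](C)(C(F)(F)F)[O:1]1`? It has a five-membered ring and no formal charges. C9 now bears its methyl group, O1 and a double bond to N4. C7 is a stereocentre that bears O1, O3, the methyl group and the trifluoromethyl group.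

Counted from the separated molecules: electronic energies, gas phase, geometries from B3LYP-D3(BJ)/def2-SVP throughout. At B3LYP-D3(BJ)/def2-SVP this step's barrier is 5.3 kcal/mol, at B3LYP-D3(BJ)/def2-TZVP 8.4 kcal/mol: a move by +3.1 kcal/mol. That move has a median of +2.7 kcal/mol in its class (47 steps computed alike) and runs from +1.5 kcal/mol to +3.6 kcal/mol in eight of ten: this step lies inside that span. What to allow for on a next step of this class computed alike: 1.2 kcal/mol around the barrier at B3LYP-D3(BJ)/def2-SVP with the class's median added, as in eight of ten or more of these steps. This step's own sum, 8.0 kcal/mol, misses its barrier at B3LYP-D3(BJ)/def2-TZVP by 0.4 kcal/mol: within the allowance; with nothing added the two barriers lie 3.1 kcal/mol apart; this step is one of the 47 steps counted.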